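`C=CC[N+:8](=[CH2:6])[O-:4].O=C[CH:5]=[CH2:2]`

Both reactions start from the same molecule, `C=CC[N+:8](=[CH2:6])[O-:4]`, in which N8 carries an allyl group, the oxygen O4 and the methylene carbon C6. Its partner is an alkene with an unsubstituted methylene end, C2, and a substituted end, C5. In one member that partner is `[CH2:2]=[CH:5]C=O`, with a formyl group on C5; in the other it is `[CH2:2]=[CH:5]C1CC1`, with a cyclopropyl group on C5. The new bonds are C6-C2 and O4-C5. The product `C=CC[N:8]1[CH2:6][CH2:2][C@H:5](C=O)[O:4]1` has a ring of five atoms. The group that varies therefore stands on an atom that gains a bond, and right beside C2, the other alkene carbon.

What should a change on C5 do to the barrier? The forecaster reasoned that the filled orbital of the nitrone would feed the empty orbital of the alkene. The forecaster expected the formyl group to pull that empty orbital down and to gather its coefficient on C2, where C6 would attack. The forecaster thought the cyclopropyl group would be a mild donor that would raise that orbital. The forecaster expected the formyl member to have the lower barrier, and it guessed the size of the gap. Barriers are counted from the separated molecules; unless something else is named they are given in electronic energy, in the gas phase, at ωB97M-V/def2-TZVP//B3LYP-D3(BJ)/def2-SVP. Each member's transition state is the exo one; the endo paths are not compared here. On the direction, the blind forecast that the formyl member would have the lower barrier holds: the barrier in electronic energy above the separated molecules at ωB97M-V/def2-TZVP//B3LYP-D3(BJ)/def2-SVP in the gas phase for the cyclopropyl member, 11.5 kcal/mol, is higher than that for the formyl member, 7.3 kcal/mol. For the size of the gap, the blind forecast of 4.0 kcal/mol for the gap by which the formyl member would lie below the other, both barriers taken in electronic energy above the separated molecules at ωB97M-V/def2-TZVP//B3LYP-D3(BJ)/def2-SVP in the gas phase, came out 0.2 kcal/mol too small, which counts as a hit. Between the two members, the barrier in electronic energy above the separated molecules at ωB97M-V/def2-TZVP//B3LYP-D3(BJ)/def2-SVP in the gas phase of the formyl member lies 4.2 kcal/mol below that of the cyclopropyl member.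

Now the saddle points, one bond at a time. The change was made on C5, and O4-C5 is the bond that ends on that atom. What length does it have? O4-C5 at the transition state of the cyclopropyl member, 2.22 Å, is shorter than that bond at the transition state of the formyl member, 2.34 Å. The bond orders are of Wiberg's kind, in the IAO basis, at B3LYP-D3(BJ)/def2-SVP. On that measure, O4-C5 stands at 26% of its change in bond order at the transition state of the formyl member, and O4-C5 stands at 31% of its change in bond order at the transition state of the cyclopropyl member.

The other new bond stands one atom away from the group. C2 is bonded to C5, and C6-C2 joins the two methylene ends of the partners. What distance does it show? C6-C2 at the transition state of the cyclopropyl member, 2.14 Å, is longer than that bond at the transition state of the formyl member, 2.03 Å. And how far has it come? The share of its change in bond order that C6-C2 has made at the transition state of the cyclopropyl member, 41%, is smaller than that at the transition state of the formyl member, 47%. Within the formyl member the two new bonds can be set against each other. At the transition state of the formyl member, C6-C2 is further along than O4-C5.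

Where on the path do the saddle points lie? The transition state is early in both members.

And where does the step end? The reaction energy in electronic energy between the separate, relaxed molecules of the two sides at ωB97M-V/def2-TZVP//B3LYP-D3(BJ)/def2-SVP in the gas phase for the cyclopropyl member, -36.3 kcal/mol, is lower than that for the formyl member, -33.5 kcal/mol.

How do the barriers compare at the level of the geometries? The barrier in electronic energy above the separated molecules at B3LYP-D3(BJ)/def2-SVP in the gas phase for the cyclopropyl member, 6.4 kcal/mol, is higher than that for the formyl member, 0.7 kcal/mol.

Does the C6-C2 distance at the transition state go along with the barrier here?

In this pair the lower barrier in electronic energy above the separated molecules at ωB97M-V/def2-TZVP//B3LYP-D3(BJ)/def2-SVP in the gas phase goes with the shorter C6-C2 distance at the transition state.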